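Take the reaction `Clc1cccc([N:1]=[N+:8]=[N-:3])c1.C[C:9](C)=[CH2:2]>>C[C:9]1(C)[N:1](c2cccc(Cl)c2)[N:8]=[N:3][CH2:2]1` and name the bonds to be made: N1-C9 and N3-C2 form. And what has to be broken? No pair of atoms comes apart here: N1-N8 and C9-C2, both double bonds as drawn, each drop to a single bond. What about N3-N8? You see a double bond there in both drawings, so the drawn structures give you no change to read off.

Now walk through the partners. On the left you have an aryl azide: a chain of three nitrogens, N1, N8 and N3, with N1 attached to a benzene ring that carries a chlorine meta to it. N8 bears a formal plus charge and N3 a formal minus charge. The other partner is isobutene: C9 carries two methyl groups and no hydrogen, and C2 is a methylene end with two hydrogens.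

Which end meets which? Read the product: N1 is bonded to C9, the carbon with the two methyl groups, and N3 to C2, the methylene end. N8 takes no new partner and stays in the middle, joined to N1 and N3. Count the neighbours and you can check this. C9 ends with four single bonds: two to methyl groups, one to C2 and one to N1. N1 ends with three single bonds: to the aryl ring, to N8 and to C9.

What have you got, then? A triazoline, with N8 and N3 joined by a double bond and neither formal charge left in the drawing. Does a hydrogen move? No: every hydrogen stays on the carbon that carried it. This is one step: N1-C9 and N3-C2 form in the same step, and at the saddle point the reacting atoms N1, N8, N3, C2 and C9 form a ring of five atoms. You know the structures now; what you need next is the height of that pass.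

Each number in a solvent rests on single points at the gas-phase geometries, in electronic energy at B3LYP-D3(BJ)/def2-SVP, and is set against the gas phase; the barrier is counted from the complex of the two partners; up to 0.5 kcal/mol counts as about the same. The calculation gives a barrier of 19.9 kcal/mol in the gas phase for this step. For acetonitrile, the conductor-like model lowers the barrier by 0.1 kcal/mol; SMD lowers it by 1.1 kcal/mol: the first counts as about the same as in the gas phase. For toluene, the conductor-like model leaves the barrier unchanged to the tenth of a kcal/mol; SMD lowers it by 1.2 kcal/mol: the first counts as about the same as in the gas phase. In the conductor-like model the barrier comes out about the same in acetonitrile and in toluene: 0.1 kcal/mol apart. The charges are IAO charges. The labelled atoms are the azide nitrogens N1, N8 and N3 and the alkene carbons C9 and C2: at them N1-C9 and N3-C2 form, N1-N8 and C9-C2 drop to a single bond, and N3-N8 is drawn double on both sides. The labelled atoms bear 0.23 e less charge, whatever its sign, at the transition state than at the reactant end of the path. In every 100 steps computed alike whose labelled atoms bear over 0.10 e less charge, signs aside, at the transition state, acetonitrile in the conductor-like model lowers the barrier in 31, raises it in 33 and leaves it about the same in 36: this step belongs to the 36 with about the same barrier; in SMD acetonitrile lowers this step's barrier.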